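`Clc1ccccc1[SiH2:2][CH2:5][C:4]#[N:7]`

Start with the bonds: Si2-N7 has to be made and Si2-C5 has to be broken, as you can see in `Clc1ccccc1[SiH2:2][CH2:5][C:4]#[N:7]>>Clc1ccccc1[SiH2:2][N:7]=[C:4]=[CH2:5]`. The step drawn here, read from left to right, is a 1,3 shift of silicon from carbon to nitrogen in alpha-silyl nitriles.

What else changes in the drawing? Follow the chain of three atoms, C5, C4 and N7. On the left, Si2 is attached to C5, the methylene carbon, and on the right it is attached to N7, at the opposite end of the chain. C5-C4 rises to a double bond. C4-N7 is drawn triple on the left and double on the right. And what stays put? Si2 keeps its chlorinated benzene ring and its two hydrogens, and C5 keeps its two hydrogens.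

Where do the structures come from? The saddle point and the minima on both sides were optimised at B3LYP-D3(BJ)/def2-SVP, and every other level you meet today is a single point on those geometries. That leaves you with three open questions. How high is the saddle point above the reactant? How far does that number differ from level to level? And what separates the two minima?

One convention comes ahead of the numbers: unless something else is named, barriers are counted from the reactant at its lowest located minimum and given in electronic energy, in the gas phase, at B3LYP-D3(BJ)/def2-SVP. The climb to the saddle point comes out as a 58.3 kcal/mol barrier at B3LYP-D3(BJ)/def2-SVP in the gas phase, in electronic energy, above the reactant at its lowest located minimum.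

Now take the other levels, one basis set after another, beginning with the two levels that share a basis set. The first of this pair gives a 58.2 kcal/mol barrier at B3LYP/6-31G(d)//B3LYP-D3(BJ)/def2-SVP in the gas phase, in electronic energy, above the reactant at its lowest located minimum. Its partner gives a 56.7 kcal/mol barrier at M06-2X/6-31G(d)//B3LYP-D3(BJ)/def2-SVP in the gas phase, in electronic energy, above the reactant at its lowest located minimum. Next comes a second pair with a shared basis set, and there you find a 53.4 kcal/mol barrier at PBE0-D3(BJ)/def2-TZVP//B3LYP-D3(BJ)/def2-SVP in the gas phase, in electronic energy, above the reactant at its lowest located minimum. The other member of that pair gives a 55.3 kcal/mol barrier at ωB97M-V/def2-TZVP//B3LYP-D3(BJ)/def2-SVP in the gas phase, in electronic energy, above the reactant at its lowest located minimum. One level remains, and the calculation gives a 60.6 kcal/mol barrier at ωB97X-D/def2-SVP//B3LYP-D3(BJ)/def2-SVP in the gas phase, in electronic energy, above the reactant at its lowest located minimum.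

Now look at the two minima. How do the reactant and the product stand to each other? The geometry's own level gives an 8.6 kcal/mol reaction energy at B3LYP-D3(BJ)/def2-SVP in the gas phase, in electronic energy, between the reactant and the product, each at its lowest located minimum. The first pair of single points gives a 9.3 kcal/mol reaction energy at B3LYP/6-31G(d)//B3LYP-D3(BJ)/def2-SVP in the gas phase, in electronic energy, between the reactant and the product, each at its lowest located minimum and a 12.0 kcal/mol reaction energy at M06-2X/6-31G(d)//B3LYP-D3(BJ)/def2-SVP in the gas phase, in electronic energy, between the reactant and the product, each at its lowest located minimum. The second pair gives an 8.1 kcal/mol reaction energy at PBE0-D3(BJ)/def2-TZVP//B3LYP-D3(BJ)/def2-SVP in the gas phase, in electronic energy, between the reactant and the product, each at its lowest located minimum and a 10.0 kcal/mol reaction energy at ωB97M-V/def2-TZVP//B3LYP-D3(BJ)/def2-SVP in the gas phase, in electronic energy, between the reactant and the product, each at its lowest located minimum. The remaining level gives an 11.1 kcal/mol reaction energy at ωB97X-D/def2-SVP//B3LYP-D3(BJ)/def2-SVP in the gas phase, in electronic energy, between the reactant and the product, each at its lowest located minimum.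

So what does each level do to the barrier? Go back through them in the same order, setting each one against the geometry's own level. Begin with the first pair: in electronic energy in the gas phase, the change from B3LYP-D3(BJ)/def2-SVP to B3LYP/6-31G(d)//B3LYP-D3(BJ)/def2-SVP moves the barrier, counted from the reactant at its lowest located minimum, by 0.1 kcal/mol: the two values count as about the same. For its partner, in electronic energy in the gas phase, the change from B3LYP-D3(BJ)/def2-SVP to M06-2X/6-31G(d)//B3LYP-D3(BJ)/def2-SVP lowers the barrier, counted from the reactant at its lowest located minimum, by 1.6 kcal/mol. On to the second pair: in electronic energy in the gas phase, the change from B3LYP-D3(BJ)/def2-SVP to PBE0-D3(BJ)/def2-TZVP//B3LYP-D3(BJ)/def2-SVP lowers the barrier, counted from the reactant at its lowest located minimum, by 4.9 kcal/mol. For the other member of that pair, in electronic energy in the gas phase, the change from B3LYP-D3(BJ)/def2-SVP to ωB97M-V/def2-TZVP//B3LYP-D3(BJ)/def2-SVP lowers the barrier, counted from the reactant at its lowest located minimum, by 3.0 kcal/mol. And for the level that remains, in electronic energy in the gas phase, the change from B3LYP-D3(BJ)/def2-SVP to ωB97X-D/def2-SVP//B3LYP-D3(BJ)/def2-SVP raises the barrier, counted from the reactant at its lowest located minimum, by 2.3 kcal/mol.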